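`COC(=O)[C:8]1=[C:4](COC(C)=O)[CH2:7][S:3](=O)(=O)[CH2:1]1`

I start with the ring as drawn. C8 carries the methyl ester group. C4 carries the acetoxymethyl group. C1 and C7 are methylene carbons, each bonded to S3, and S3 bears two oxygens. The ring as drawn has five atoms. A double bond joins C4 and C8.

I write the step out: `COC(=O)[C:8]1=[C:4](COC(C)=O)[CH2:7][S:3](=O)(=O)[CH2:1]1>>COC(=O)[C:8]([C:4](COC(C)=O)=[CH2:7])=[CH2:1].O=[S:3]=O`.

As drawn, from left to right, this step is a cheletropic loss of sulfur dioxide from a 3-sulfolene to a diene.

Now I commit to the changes. C1-S3 breaks. C7-S3 breaks. C7-C4 rises to a double bond. C8-C1 rises to a double bond. C4-C8 drops to a single bond.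

The forecaster reasoned that two strong carbon-sulfur bonds must break in one motion. It expected the ester to trim the barrier somewhat through conjugation with the developing diene. It expected the acetoxymethyl group to cancel part of that help. The forecaster concluded that those two bonds would set the barrier. For the overall balance, the forecaster reasoned that two carbon-sulfur bonds were traded for one added carbon-carbon pi bond plus the relaxation of sulfur dioxide. It expected an uphill balance on the electronic surface. It expected the loss of the ring and the gain of conjugation to moderate that balance.

Now I need the height of the climb, and I fix my terms first. Energies are given in electronic energy at ωB97M-V/def2-TZVP//B3LYP-D3(BJ)/def2-SVP in the gas phase, unless something else is named, and a barrier is counted from the reactant at its lowest located minimum.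

The calculation gives a 33.4 kcal/mol barrier in electronic energy above the reactant at its lowest located minimum at ωB97M-V/def2-TZVP//B3LYP-D3(BJ)/def2-SVP in the gas phase.

The blind forecast of 35.0 kcal/mol for the barrier in electronic energy above the reactant at its lowest located minimum at ωB97M-V/def2-TZVP//B3LYP-D3(BJ)/def2-SVP in the gas phase came out 1.6 kcal/mol too high, which counts as a hit.

I stay at this saddle point and change the kind of energy, one step at a time. I start with a 31.4 kcal/mol barrier in electronic energy with zero-point energy above the reactant at its lowest located minimum at ωB97M-V/def2-TZVP//B3LYP-D3(BJ)/def2-SVP in the gas phase. Next comes a 31.8 kcal/mol barrier in enthalpy above the reactant at its lowest located minimum at ωB97M-V/def2-TZVP//B3LYP-D3(BJ)/def2-SVP in the gas phase. Then I reach a 30.8 kcal/mol barrier in free energy (harmonic, 1 atm) above the reactant at its lowest located minimum at ωB97M-V/def2-TZVP//B3LYP-D3(BJ)/def2-SVP in the gas phase. Treating the low modes gives a 30.8 kcal/mol barrier in free energy (low modes after Grimme, 1 atm) above the reactant at its lowest located minimum at ωB97M-V/def2-TZVP//B3LYP-D3(BJ)/def2-SVP in the gas phase.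

The standard state of a free energy for a dissolved species is the fixed concentration at which that species is counted.

With that reference I write a 30.8 kcal/mol barrier in free energy (harmonic, 1 M) above the reactant at its lowest located minimum at ωB97M-V/def2-TZVP//B3LYP-D3(BJ)/def2-SVP in the gas phase. With both choices in place I have a 30.8 kcal/mol barrier in free energy (low modes after Grimme, 1 M) above the reactant at its lowest located minimum at ωB97M-V/def2-TZVP//B3LYP-D3(BJ)/def2-SVP in the gas phase.

Now I keep the geometries and change the method. Keeping the structures of the saddle point and of the minima on both sides as B3LYP-D3(BJ)/def2-SVP gave them, the barrier in electronic energy above the reactant at its lowest located minimum in the gas phase is 19.5 kcal/mol at B3LYP-D3(BJ)/def2-SVP, 22.6 kcal/mol at B3LYP/6-31G(d), 24.9 kcal/mol at B3LYP-D3(BJ)/def2-TZVP, 27.9 kcal/mol at PBE0-D3(BJ)/def2-SVP and 33.4 kcal/mol at ωB97M-V/def2-TZVP.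

I take the shifts one method at a time. Set against B3LYP-D3(BJ)/def2-SVP, B3LYP/6-31G(d)//B3LYP-D3(BJ)/def2-SVP raises the barrier, counted from the reactant at its lowest located minimum, by 3.1 kcal/mol, both in electronic energy in the gas phase. Next, set against B3LYP-D3(BJ)/def2-SVP, B3LYP-D3(BJ)/def2-TZVP//B3LYP-D3(BJ)/def2-SVP raises the barrier, counted from the reactant at its lowest located minimum, by 5.5 kcal/mol, both in electronic energy in the gas phase. Then, set against B3LYP-D3(BJ)/def2-SVP, PBE0-D3(BJ)/def2-SVP//B3LYP-D3(BJ)/def2-SVP raises the barrier, counted from the reactant at its lowest located minimum, by 8.4 kcal/mol, both in electronic energy in the gas phase.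

That leaves the end of the step. The path closes with a reaction energy of 13.9 kcal/mol in electronic energy between the minima at the two ends of the path at ωB97M-V/def2-TZVP//B3LYP-D3(BJ)/def2-SVP in the gas phase. The same path shows a reaction energy of 2.7 kcal/mol in electronic energy between the minima at the two ends of the path at B3LYP-D3(BJ)/def2-SVP in the gas phase. My last figure is a reaction energy of 19.0 kcal/mol in electronic energy between the separate, relaxed molecules of the two sides at ωB97M-V/def2-TZVP//B3LYP-D3(BJ)/def2-SVP in the gas phase.

The blind forecast of 14.0 kcal/mol for the reaction energy in electronic energy between the separate, relaxed molecules of the two sides at ωB97M-V/def2-TZVP//B3LYP-D3(BJ)/def2-SVP in the gas phase came out 5.0 kcal/mol too low.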